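`CC(=O)OCc1ccc[n:1][c:8]1[N:4]=[N+:9]=[N-:5]`

Which bonds have to be made and broken, and between which atoms? Find N1 and N5 in this drawing: `CC(=O)OCc1ccc[n:1][c:8]1[N:4]=[N+:9]=[N-:5]>>CC(=O)OCc1ccc[n:1]2[c:8]1[n:4][n:9][n:5]2`. The step drawn here, read from left to right, is an azide-tetrazole ring closure.

On the left you have a six-membered ring with one ring nitrogen, N1, and C8 right beside it. C8 carries the azide chain: N4 is the atom on C8, N9 is the middle atom with the formal plus charge, and N5 is the end atom with the formal minus charge. What stands on the other side of C8? A ring carbon with a methylene group, and that methylene is tied through oxygen to an acetyl group, giving an acetate ester. N1 has two neighbours and carries no substituent; N5 has only N9. On the right you have a bicyclic molecule with no formal charges. The new bond is N1-N5, and it closes a five-membered ring of N1, N5, N9, N4 and C8, four nitrogens and one carbon, which shares N1 and C8 with the six-membered ring. Does a bond break? None does as drawn. C8-N4, a single bond on the left, gains double-bond character in the new ring, while N4-N9 and N9-N5, double bonds on the left, become aromatic ring bonds. N1 now has three neighbours, and N5 has two.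

A reaction energy is the difference between the reactant and the product, each at its lowest located minimum; the energies are electronic, in the gas phase; both levels are run on one set of geometries, from B3LYP-D3(BJ)/def2-SVP. At B3LYP-D3(BJ)/def2-SVP this step's reaction energy is 0.7 kcal/mol; at ωB97M-V/def2-TZVP it is -4.9 kcal/mol: a shift of -5.6 kcal/mol; the two levels give the reaction energy opposite signs. Within the class, over 401 counted steps, shifts run from -6.2 kcal/mol to -5.1 kcal/mol in eight cases of ten, with a median of -5.7 kcal/mol; this step is among those counted and lies inside that span. For a further step of this class, take 5.7 kcal/mol off its reaction energy at B3LYP-D3(BJ)/def2-SVP to estimate the one at ωB97M-V/def2-TZVP; the margin is 0.6 kcal/mol (how far the span above reaches from its median); that margin is on the change of level alone. Worked on this step, 0.7 kcal/mol less 5.7 kcal/mol makes -5.0 kcal/mol; at ωB97M-V/def2-TZVP the calculation gives -4.9 kcal/mol; the difference, 0.1 kcal/mol, is inside the margin.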